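Student: Can you walk me through `C[N-:9][N+:1]#[C:8]c1cccc(F)c1.COC(=O)[C:2]#[N:3]>>COC(=O)[c:2]1[n:9](C)[n:1][c:8](-c2cccc(F)c2)[n:3]1`, bond by bond?

Tutor: Gladly. Start with what the drawing demands: two bonds have to form, C8-N3 and N9-C2. As drawn, from left to right, this step is a 1,3-dipolar cycloaddition of a nitrile imine to a cyano group. Partner A is `C[N-:9][N+:1]#[C:8]c1cccc(F)c1`, which bears N1, C8 and N9, and partner B is `COC(=O)[C:2]#[N:3]`, which bears C2 and N3.

Now look at what sits on the reacting atoms. In partner A, C8 carries the fluorine-bearing benzene ring and shares a triple bond with N1, while N9 carries a methyl group and a formal negative charge, and N1 a formal positive one. In partner B, C2 carries the ester group and shares a triple bond with N3. The product holds a five-membered ring, and the methyl group, the ester group and the benzene ring all stay on it.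

That leaves several questions open. Does one new bond run ahead of the other, or do they grow in step? Where between the two ends of the path does the saddle point stand? Which partner gives electrons? And what does all this cost?

Take the geometry first. The optimised saddle point has 2.18 Å for C8-N3 and 2.24 Å for N9-C2 at the transition state, with a single imaginary frequency of 293i cm-1. In the finished ring we meet C8-N3 measuring 1.36 Å at the product end of the path and N9-C2 measuring 1.37 Å.

Distances alone give no measure of progress, so we turn to bond orders, and here the charges are IAO charges and the bond orders are of Wiberg's kind, in the IAO basis. The calculation has C8-N3 with a bond order of 0.25 at the transition state and N9-C2 with a bond order of 0.22. The two triple bonds of the drawing stand at C8-N1 with a bond order of 2.07 and N3-C2 with a bond order of 2.60. As for progress, on average the two forming bonds stand at 18% of their change in bond order. C8-N3 and N9-C2 are about equally far along at the transition state, and along the path C8-N3 and N9-C2 change together. The path has a single stage, and the saddle point is early.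

Now the energies: here the level is B3LYP-D3(BJ)/def2-SVP in the gas phase, energies are told in electronic energy and a barrier is measured from the complex of the two partners, save where something else is named. Which way do electrons move? Partner A has given up 0.15 e of charge at the transition state, and partner B has taken up 0.15 e of charge at the transition state. On the orbital side, the gap from the HOMO of partner A to the LUMO of partner B, 3.9 eV, is smaller than the gap from the HOMO of partner B to the LUMO of partner A, 7.3 eV.

What does it take to bend each partner into shape? The electronic distortion energy of partner A at B3LYP-D3(BJ)/def2-SVP in the gas phase, 13.1 kcal/mol, is larger than that of partner B, 3.2 kcal/mol. Once bent, the two partners meet with an electronic interaction energy of -18.9 kcal/mol between the two distorted partners at the transition state at B3LYP-D3(BJ)/def2-SVP in the gas phase.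

How high is the climb, then? The calculation finds a barrier of 8.6 kcal/mol in electronic energy above the complex of the two partners at B3LYP-D3(BJ)/def2-SVP in the gas phase. And where does the step end? Beyond the saddle point comes a -83.8 kcal/mol reaction energy in electronic energy between the minima at the two ends of the path at B3LYP-D3(BJ)/def2-SVP in the gas phase.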